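In the reaction `N#CC[C:6]#[N+:1][S-:2].CC[C:8](C1CC1)=[O:3]>>CC[C@@:8]1(C2CC2)[C:6](CC#N)=[N:1][S:2][O:3]1`, C6 of the one molecule carries a cyanomethyl group, a methylene bearing a cyano group, and C8 of the other carries an ethyl group and a cyclopropyl group. The step drawn here, read from left to right, is a 1,3-dipolar cycloaddition of a nitrile sulfide to a carbonyl group. This way round is one of two ways in which these two partners could add; calculation alone does not settle which way such partners take in an experiment. The nitrile sulfide `N#CC[C:6]#[N+:1][S-:2]` is an open chain of C6, N1 and S2, with a triple bond from C6 to N1, a formal positive charge on N1 and a formal negative charge on the terminal S2. The ketone `CC[C:8](=[O:3])C1CC1` has its carbonyl group at C8, doubly bonded to O3. The product `CC[C@@:8]1(C2CC2)[C:6](CC#N)=[N:1][S:2][O:3]1` is one neutral molecule with a five-membered ring. That ring runs through C8, C6, N1, S2 and O3. Two bonds are new: C6-C8 forms between the two carbons, and S2-O3 forms between sulfur and oxygen. No pair of atoms bonded on the left side comes apart. C8-O3 drops to a single bond. C6-N1, triple in the nitrile sulfide, is drawn double in the product. Neither N1 nor S2 bears a formal charge on the product side, and S2 has two neighbours, N1 and O3. C8 has four different groups on it: O3, C6, the ethyl group and the cyclopropyl group. The product is drawn with one configuration at that centre. The comparison is of electronic energies in the gas phase; both levels are run on one set of geometries, from B3LYP-D3(BJ)/def2-SVP; a reaction energy is the difference between the separate, relaxed molecules of the two sides. For this step the calculation gives a reaction energy of -16.4 kcal/mol at B3LYP-D3(BJ)/def2-SVP and of -27.7 kcal/mol at ωB97M-V/def2-TZVP: a shift of -11.3 kcal/mol. Over 63 counted steps of this class, the shift has its median at -8.3 kcal/mol; -10.0 kcal/mol to -6.9 kcal/mol holds eight of ten; this step, not one of those counted, lies under that span. With a further step of this class in hand, its reaction energy at B3LYP-D3(BJ)/def2-SVP less 8.3 kcal/mol stands for the one at ωB97M-V/def2-TZVP, with a margin of 1.7 kcal/mol, as far as that span reaches from the median; the margin is on the shift between the two levels alone, not on how accurate either level is. Applied to this step, the rule turns -16.4 kcal/mol into -24.7 kcal/mol (less 8.3 kcal/mol); the value computed at ωB97M-V/def2-TZVP is -27.7 kcal/mol, 3.0 kcal/mol away, outside the margin.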